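Any account of this series has to start from what the four drawn molecules share. In `C[N:2]([C:1](=[O:8])OC1CC1)[Si:7](C)(C)C`, the cyclopropyl member, the nitrogen N2 carries three groups: a methyl group, a trimethylsilyl group attached through Si7, and the carbonyl carbon C1. C1 in turn holds the carbonyl oxygen O8 and a second oxygen, and that second oxygen bears the group that varies. The labelled step is `C[N:2]([C:1](OC1CC1)=[O:8])[Si:7](C)(C)C>>C/[N:2]=[C:1](\OC1CC1)[O:8][Si:7](C)(C)C`. Silicon moves from nitrogen to oxygen: Si7-O8 forms and Si7-N2 breaks, while N2-C1 rises to a double bond and C1-O8 drops to a single bond. The same bonds change in `CCOC(=O)N(C)[Si](C)(C)C`, `CN(C(=O)OCC#N)[Si](C)(C)C` and `COC(=O)N(C)[Si](C)(C)C`, the ethyl, cyanomethyl and methyl members.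

The varied group is attached to none of Si7, N2 or O8. It stands on the second oxygen, one atom away from the reacting carbon C1. As drawn, the members fall into three groups. Ethyl and methyl are open chains of carbon, cyclopropyl closes a three-membered ring at the carbon bound to the oxygen, and cyanomethyl places a cyano group on the carbon bound to the oxygen.

From these structures alone, one would expect the varied group to act on the barrier through O8. The forecaster reasoned that the barrier would depend mainly on how readily O8 could donate electron density toward silicon. It reasoned that an electron-rich alkoxy group would make O8 a better partner for silicon and would lower the barrier. The forecaster judged ethyl the best donor of the simple alkyl groups, so ethyl should give the lowest barrier and methyl should stand close behind. The forecaster thought that the cyclopropyl carbon on the oxygen would hold its electrons more tightly, so the ring should lift the barrier above both open-chain cases. The cyano group should drain density from the carbonyl, so O8 should be a poorer partner for silicon and cyanomethyl should give the highest barrier of the four.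

The discussion now turns to computed quantities for these four members, each quantity taken in turn. For the energies, energies are given in electronic energy at ωB97M-V/def2-TZVP//B3LYP-D3(BJ)/def2-SVP in the gas phase, unless something else is named, and a barrier is counted from the reactant at its lowest located minimum. The order of the barriers comes first. The blind forecast that the barriers would rise in the order the ethyl member, the methyl member, the cyclopropyl member and the cyanomethyl member holds as far as the calculation tells them apart: in rising order of the barrier in electronic energy above the reactant at its lowest located minimum at ωB97M-V/def2-TZVP//B3LYP-D3(BJ)/def2-SVP in the gas phase: the ethyl member, 21.3 kcal/mol, and the cyclopropyl member, 21.5 kcal/mol, and the methyl member, 21.6 kcal/mol, about the same; the cyanomethyl member, 23.4 kcal/mol. The spread across the series is a range of 2.1 kcal/mol between the lowest and the highest value of the barrier in electronic energy above the reactant at its lowest located minimum at ωB97M-V/def2-TZVP//B3LYP-D3(BJ)/def2-SVP in the gas phase in the series. A second set of barriers accompanies it, with a range of 2.3 kcal/mol between the lowest and the highest value of the barrier in electronic energy above the reactant at its lowest located minimum at B3LYP-D3(BJ)/def2-SVP in the gas phase in the series.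

Which other quantity changes from member to member? The reaction energy is the first candidate. In rising order of the reaction energy in electronic energy between the separate, relaxed molecules of the two sides at ωB97M-V/def2-TZVP//B3LYP-D3(BJ)/def2-SVP in the gas phase: the cyanomethyl member, 9.2 kcal/mol, and the cyclopropyl member, 9.4 kcal/mol, and the methyl member, 9.7 kcal/mol, and the ethyl member, 9.8 kcal/mol, about the same.

How far have the bonds come at the saddle point? Bond orders are Wiberg bond orders in the IAO basis, at B3LYP-D3(BJ)/def2-SVP. The transition state is central in all four members. On average the two forming and breaking bonds stand at 51% of their change in bond order at the transition state of the cyclopropyl member, and on average the two forming and breaking bonds stand at 51% of their change in bond order at the transition state of the ethyl member. On average the two forming and breaking bonds stand at 51% of their change in bond order at the transition state of the cyanomethyl member, and on average the two forming and breaking bonds stand at 52% of their change in bond order at the transition state of the methyl member.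

The two silicon bonds can also be read directly from the optimised structures, which carry Si7-O8 at 1.99 Å and Si7-N2 at 2.06 Å at the transition state of the cyclopropyl member and Si7-O8 at 1.99 Å and Si7-N2 at 2.05 Å at the transition state of the ethyl member. The other pair of members has Si7-O8 at 2.01 Å and Si7-N2 at 2.08 Å at the transition state of the cyanomethyl member and Si7-O8 at 1.99 Å and Si7-N2 at 2.06 Å at the transition state of the methyl member.

The last quantity is how evenly the bonds change. The calculation assigns a synchronicity of 0.88 at the transition state of the cyclopropyl member and a synchronicity of 0.87 at the transition state of the ethyl member. Beside these stand a synchronicity of 0.89 at the transition state of the cyanomethyl member and a synchronicity of 0.88 at the transition state of the methyl member.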